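`C/N=[C:2](/N)[C:7](=[O:6])[CH:3]=O`

Which bonds have to be made and broken among C2, C3 and C7 in `C/N=[C:2](/N)[C:7](=[O:6])[CH:3]=O>>[O+:6]#[C-:7].C/N=[C:2](/N)[CH:3]=O`? The steps classed with this one are steps that start from one molecule, taken from two public data sets and computed anew; they share one pattern of bonds with it: a carbon-carbon bond forms, two carbon-carbon bonds break and a carbon-oxygen double bond becomes a triple bond. Of a structure only the changing bonds, and which of them have an atom in common, decide on membership; 10 non-hydrogen atoms is the largest member's size.

What is the reactant? The reactant `C/N=[C:2](/N)[C:7](=[O:6])[CH:3]=O` is an amidine. Its carbon C2 bears the amino group, a double bond to the nitrogen that carries the methyl group, and a single bond to the carbonyl carbon C7. C7 stands between C2 and C3 and bears O6 through a double bond. C3 is an aldehyde carbon, with one hydrogen and its own doubly bound oxygen.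

Which bonds change at C7? C7-C2 breaks and C7-C3 breaks in the same step, and C2-C3 forms. Both carbon neighbours of C7 are lost to it, and they become neighbours of each other.

What do the reacting atoms form at the saddle point? There C2, C3 and C7 form a ring of three atoms, and O6 lies outside it.

What is new in the products? Two molecules result from the one. The first, `[C-:7]#[O+:6]`, is carbon monoxide: C7 and O6 are joined by a triple bond, with a formal negative charge on C7 and a formal positive charge on O6. The second, `C/N=[C:2](/N)[CH:3]=O`, is new by its C2-C3 bond, which places the aldehyde carbon on the amidine carbon.

Measured from the minimum at the reactant end of the path, the two barriers share one level, B3LYP-D3(BJ)/def2-SVP, which also gave geometries and harmonic frequencies; the gas counts as ideal, 1 atm, 298.15 K; in this class one molecule passes through the saddle point. The Gibbs free energy of activation is the electronic barrier plus the changes in zero-point energy and thermal enthalpy, plus the entropy term, which is minus the temperature times the change in entropy. This step's barrier is 69.1 kcal/mol in electronic energy and 66.1 kcal/mol in free energy: a correction of -3.0 kcal/mol. Taken alone the entropy term amounts to -0.3 kcal/mol; with one molecule, translation is kept and rotation nearly so, and what changes is vibration. In the 36 steps counted for this class the median correction is -3.1 kcal/mol, four in five from -4.4 kcal/mol to -2.2 kcal/mol; this step's correction lies inside that range. On a further step of the class take 3.1 kcal/mol off the electronic barrier and keep a margin of 1.3 kcal/mol: that held in at least four of five counted steps. Here: 69.1 kcal/mol less 3.1 kcal/mol leaves 66.0 kcal/mol, against 66.1 kcal/mol computed: 0.1 kcal/mol apart, inside the margin.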